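`C1=[N:1][C@@H:6]2[C@H](CO1)[CH2:4]2`

Start with the bonds that have to be made and broken: C4-H6 has to form, while C6-H6 and C4-C6 have to break, in `C1=[N:1][C@@H:6]2[C@H](CO1)[CH2:4]2>>C1=[N+:1]=[C-:6][C@@H]([CH3:4])CO1`. What changes in this step is this: a carbon-hydrogen bond forms, a carbon-carbon bond breaks, a carbon-hydrogen bond breaks and a carbon-nitrogen single bond becomes a double bond; the class of this step holds steps that start from one molecule, taken from two public data sets and computed anew, that share one pattern of such changes with it. The class takes in which changing bonds share an atom and leaves out all else in a structure; in size the members go up to 10 non-hydrogen atoms.

What are you looking at on the left? The reactant is a bicyclic molecule. Its six-membered ring runs through N1, C6, a second ring-fusion carbon, a methylene carbon, the ring oxygen and an imine carbon. N1 is double-bonded to that imine carbon, which also bears the oxygen, and singly bonded to C6. C6 carries H6 and is one of the two fusion carbons. C4 is a methylene group, and it closes a three-membered ring with the two fusion carbons.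

Where does H6 end up? On C4, the same carbon that loses its bond to C6. With C4-C6 gone, the three-membered ring is open, and N1-C6 rises to a double bond. At the saddle point, C4, C6 and H6 form a three-membered ring, and N1 lies outside it.

And what is new in the product? C4 is now a methyl group on the former fusion carbon. N1 bears two double bonds and a formal positive charge. C6 bears a formal negative charge and has two neighbours, N1 and the carbon that holds the methyl group.

Both barriers count from the minimum at the reactant end of the path, at B3LYP-D3(BJ)/def2-SVP, with geometries and harmonic frequencies of that level, as an ideal gas at 298.15 K and 1 atm; in this class one molecule passes through the saddle point. Zero-point energy, thermal enthalpy and entropy all change on the way up; the first two changes, and minus the temperature times the third, make the electronic barrier a free energy of activation. In free energy the barrier of this step reads 66.5 kcal/mol, in electronic energy 70.2 kcal/mol: they differ by the correction, -3.7 kcal/mol. Taken alone the entropy term amounts to -0.2 kcal/mol; with one molecule, translation is kept and rotation nearly so, and what changes is vibration. -5.5 kcal/mol is the median correction over 89 of the class's steps, and -6.4 kcal/mol to -4.3 kcal/mol holds four in five of them; the step told here lies over that range. Taking 5.5 kcal/mol off the electronic barrier of each of these steps gave the one in free energy to within 1.2 kcal/mol in at least four cases in five: the margin to keep. What the median correction gives here, 64.7 kcal/mol, misses the computed 66.5 kcal/mol by 1.8 kcal/mol: outside the margin.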